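What do you see on the reacting atoms in `C[N:4]=[N+:6]=[N-:9].CC(=O)OCC[C:3]#[CH:7]>>CC(=O)OCC[c:3]1[n:9][n:6][n:4](C)[cH:7]1`? N4 carries a methyl group, C3 carries a chain of two methylene groups that ends at the oxygen of an acetate ester, and C7 carries a hydrogen. The step drawn here, read from left to right, is a 1,3-dipolar cycloaddition of an azide to an alkyne.

Take the azide first: N4, N6 and N9 form a chain with two bonds drawn double, a formal plus charge on N6 and a formal minus charge on N9. In the alkyne, a triple bond joins C7 and C3. Which new bonds can you read off the product? N4-C7 forms between the methylated nitrogen and the carbon with the hydrogen, and N9-C3 forms between the end nitrogen of the azide and the carbon with the chain. What does the product look like? It has a ring of five atoms, running C3, N9, N6, N4, C7, with no formal charge on any of them as drawn. N4-N6, N6-N9 and C7-C3 are bonds of that ring, and N6 and N9 carry no group.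

A solvent model enters by single points alone, on the geometries optimised in the gas phase; barriers are told in electronic energy, at B3LYP-D3(BJ)/def2-SVP; barriers are heights above the separated molecules. For this step the calculation gives a barrier of 15.7 kcal/mol in a conductor-like polarizable continuum model of acetonitrile and of 14.5 kcal/mol in the SMD (solvation model based on density) continuum model of acetonitrile: a change of -1.2 kcal/mol. Across the 465 steps counted in this class, the median of the shifts is -1.1 kcal/mol, and -1.3 kcal/mol to -0.8 kcal/mol is the span of eight in ten; this step belongs to those counted and lies within that span. As for a further step of this class, take 1.1 kcal/mol off the value in the conductor-like model of acetonitrile, and the result estimates that step's barrier in the SMD model of acetonitrile; that estimate has a margin of 0.3 kcal/mol, the farthest that the span runs from its median; the margin is as wide as the shift scatters in the class and says nothing of a model's accuracy. For the step at hand, 15.7 kcal/mol less 1.1 kcal/mol gives 14.6 kcal/mol, while the SMD model of acetonitrile gives 14.5 kcal/mol, and that leaves 0.1 kcal/mol, inside the margin; with nothing taken off the gap would be 1.2 kcal/mol.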